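Student: When somebody quotes "the barrier" of this cycloaddition, which number is meant?

Tutor: Let us begin with the two molecules as drawn. The first is `Cl[C:8]#[N+:7][O-:6]`: a chlorine sits on C8, C8 is joined to N7, and N7 carries the formal positive charge next to the negatively charged O6. The other is `C[C:9](C)=[CH:5]C=O`: C9 bears two methyl groups, and C5 bears one hydrogen and the aldehyde group. In the product `C[C:9]1(C)[O:6][N:7]=[C:8](Cl)[C@@H:5]1C=O` the C8-C5 bond forms and the O6-C9 bond forms, so a ring closes. At the transition state the reacting atoms make a ring of five atoms, with the aldehyde's carbonyl group s-trans to the reacting C5-C9 double bond.

The forecaster reasoned that both new bonds close in one transition state. It thought that the aldehyde and the chlorine make the two partners suit each other, which should ease the climb. The forecaster argued that the two methyl groups on C9 and the loss of conjugation between alkene and aldehyde would add to the cost again. It expected these effects to cancel roughly, leaving a barrier ordinary for cycloadditions of this kind. For the reaction energy, the forecaster reasoned that trading two pi bonds for two sigma bonds should release a great deal of energy. It thought that the lost conjugation and the packed ring carbon would trim that release somewhat.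

Now a convention is needed: barriers are counted from the separated molecules; unless something else is named they are given in electronic energy, in the gas phase, at ωB97M-V/def2-TZVP//B3LYP-D3(BJ)/def2-SVP. With that fixed, the saddle point has a barrier in electronic energy above the separated molecules at ωB97M-V/def2-TZVP//B3LYP-D3(BJ)/def2-SVP in the gas phase that comes to 7.1 kcal/mol. On this quantity, the blind forecast of 14.0 kcal/mol for the barrier in electronic energy above the separated molecules at ωB97M-V/def2-TZVP//B3LYP-D3(BJ)/def2-SVP in the gas phase was 6.9 kcal/mol too high. The product side brings a -58.3 kcal/mol reaction energy in electronic energy between the separate, relaxed molecules of the two sides at ωB97M-V/def2-TZVP//B3LYP-D3(BJ)/def2-SVP in the gas phase. The blind forecast of -42.0 kcal/mol for the reaction energy in electronic energy between the separate, relaxed molecules of the two sides at ωB97M-V/def2-TZVP//B3LYP-D3(BJ)/def2-SVP in the gas phase was 16.3 kcal/mol too high.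

The next question is where the count starts. The two partners can meet in a complex on the way to the saddle point, and from that zero the calculation finds a barrier in electronic energy above the complex of the two partners at ωB97M-V/def2-TZVP//B3LYP-D3(BJ)/def2-SVP in the gas phase that comes to 13.6 kcal/mol. At the level of the geometry itself, counted from the complex of the two partners the barrier in electronic energy at B3LYP-D3(BJ)/def2-SVP in the gas phase is 7.0 kcal/mol higher than counted from the separated molecules. One caution: in a basis of this size each partner borrows the other's basis functions once the two are close, which lowers the complex and the transition state by a few kcal/mol against the separated molecules (basis-set superposition).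

The last variation keeps the geometries and exchanges the level: the barrier in electronic energy above the separated molecules in the gas phase, always with the saddle point and the minima on both sides as optimised at B3LYP-D3(BJ)/def2-SVP, comes to 4.0 kcal/mol at B3LYP-D3(BJ)/def2-SVP, 1.8 kcal/mol at B3LYP-D3(BJ)/6-31G(d), 5.3 kcal/mol at B3LYP-D3(BJ)/def2-TZVP, 10.1 kcal/mol at M06-2X/def2-TZVP and 7.1 kcal/mol at ωB97M-V/def2-TZVP. Set against the geometry's own level, in electronic energy in the gas phase, the change from B3LYP-D3(BJ)/def2-SVP to B3LYP-D3(BJ)/6-31G(d)//B3LYP-D3(BJ)/def2-SVP lowers the barrier, counted from the separated molecules, by 2.2 kcal/mol. With the other basis set, in electronic energy in the gas phase, the change from B3LYP-D3(BJ)/def2-SVP to B3LYP-D3(BJ)/def2-TZVP//B3LYP-D3(BJ)/def2-SVP raises the barrier, counted from the separated molecules, by 1.3 kcal/mol. For the other functional, in electronic energy in the gas phase, the change from B3LYP-D3(BJ)/def2-SVP to M06-2X/def2-TZVP//B3LYP-D3(BJ)/def2-SVP raises the barrier, counted from the separated molecules, by 6.1 kcal/mol.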